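`CO[C:6](=[CH2:5])[C:4](OC)=[CH2:9].FC(F)C[CH:8]=[O:3]`

Six atoms make up the ring in which the bonds change: C5, C6, C4 and C9 come from the diene `CO[C:6](=[CH2:5])[C:4](OC)=[CH2:9]`, C8 and O3 from the aldehyde `FC(F)C[CH:8]=[O:3]`. In the diene, two double bonds flank the C6-C4 single bond, with a methylene end at C5 and another at C9, and a methoxy group sits on each of the inner carbons C6 and C4. The aldehyde offers its carbon-oxygen double bond, C8 to O3, and carries a difluoroethyl chain on C8. The fluorines and the methoxy oxygens stand outside the ring of six.

Which atoms join? Written out with its labels, the reaction is `CO[C:6](=[CH2:5])[C:4](OC)=[CH2:9].FC(F)C[CH:8]=[O:3]>>CO[C:6]1=[C:4](OC)[CH2:9][O:3][C@H:8](CC(F)F)[CH2:5]1`. Two bonds form, C5-C8 and C9-O3. Each end of the diene chain meets one end of the carbon-oxygen double bond, so one new bond joins two carbons and the other joins a carbon to an oxygen. C8-O3 drops to a single bond. C5-C6 and C4-C9 drop to single bonds, and C6-C4 rises to a double bond. The product `CO[C:4]1=[C:6](OC)[CH2:5][C@@H:8](CC(F)F)[O:3][CH2:9]1` has a six-membered ring with one oxygen in it. The double bond of that ring joins the two carbons that bear the methoxy groups, and the difluoroethyl chain stays on C8.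

Where, then, is the fork? The bonds show none: the exo path and the endo path make the same two bonds and arrive at the same product. They go by different names, and at each transition state the reacting atoms form a ring of six, exo on one path and endo on the other. How high is the barrier on each path, and what do the two transition states look like?

Take the heights now. For all that comes, the level is ωB97M-V/def2-TZVP//B3LYP-D3(BJ)/def2-SVP in the gas phase, the energies are given in electronic energy and a barrier is counted from the separated molecules, unless something else is named. Between the two transition states, from the endo path to the exo path the barrier in electronic energy above the separated molecules at ωB97M-V/def2-TZVP//B3LYP-D3(BJ)/def2-SVP in the gas phase goes up by 1.1 kcal/mol, from 26.4 kcal/mol to 27.5 kcal/mol. At ωB97M-V/def2-TZVP, the endo path is favoured over the exo path, of the paths computed. The levels tried differ in the winner they name, and this verdict belongs to the level named beside it.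

Next come the transition states themselves, and a word on terms is needed for them: by bond order is meant the Wiberg bond order in the IAO basis, by charge the IAO charge, at B3LYP-D3(BJ)/def2-SVP. Where does each saddle point stand along its path? In the calculation, the transition state is central in both paths. Which new bond has come further on the exo path? Here, at the exo transition state, C9-O3 is less advanced than C5-C8. And on the endo path? There, at the endo transition state, C9-O3 is less advanced than C5-C8. What of the progress of the bonds and the charges on the ring atoms, path beside path? For these, the two paths are about the same in the mean share of their change in bond order that the two forming bonds have made, the charge on C5, the charge on C9, the charge on C8, the charge on O3 and the synchronicity, all at the transition state.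

Does the end of the reaction tell the paths apart? With the product in view, the reaction energy in electronic energy between the separate, relaxed molecules of the two sides at ωB97M-V/def2-TZVP//B3LYP-D3(BJ)/def2-SVP in the gas phase on the endo path, -22.0 kcal/mol, and that on the exo path, -22.0 kcal/mol, are about the same.

One question remains: what do the barriers look like at the level used for the geometries? The barrier in electronic energy above the separated molecules at B3LYP-D3(BJ)/def2-SVP in the gas phase on the endo path, 20.8 kcal/mol, and that on the exo path, 20.6 kcal/mol, are about the same.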